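`CCOC(=O)/[CH:3]=[CH:6]/[O:4][CH2:9][C:7]#[CH:2]>>CCOC(=O)[C@H:3]([CH:2]=[C:7]=[CH2:9])[CH:6]=[O:4]`

`COC(=O)c1ccc(/[CH:3]=[CH:6]/[O:4][CH2:9][C:7]#[CH:2])cc1>>COC(=O)c1ccc([C@H:3]([CH:2]=[C:7]=[CH2:9])[CH:6]=[O:4])cc1`

The pair shown is made of two reactions of a single class: from left to right as drawn, a propargyl Claisen-type [3,3]-sigmatropic rearrangement to an allene each time.

The ethoxycarbonyl member and the 4-(methoxycarbonyl)phenyl member share one labelled chain on the left-hand side: C3 is double-bonded to C6, C6 carries O4, O4 carries the methylene carbon C9, and C9 is attached to C7, which is triple-bonded to the terminal carbon C2. Each left-hand side is an open-chain ether, with a vinyl unit and a propargyl unit on O4. Each right-hand side is an open-chain aldehyde that is also an allene: C3 bears C2, C6 and one hydrogen beside the varied group, C6 and O4 make up the aldehyde group, and C2, C7 and C9 make up the allene, with C9 as its methylene end. In both members, C3-C2 is the new bond and O4-C9 is lost. C6-O4 rises to a double bond, and C9-C7 rises to a double bond. C3-C6 drops to a single bond. C7-C2, triple on the left-hand side, is double on the right-hand side. The one group that is changed sits on C3, an atom whose bonds change, on both sides of each reaction. In the ethoxycarbonyl member it is the ethoxycarbonyl group, bonded to C3 through its carbonyl carbon. In the 4-(methoxycarbonyl)phenyl member it is a benzene ring, bonded to C3 through one ring carbon, with the methoxycarbonyl unit on the para ring carbon; that ester unit has no bond to any atom whose bonds change.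

Only the level changes; the reaction energies stay electronic and in the gas phase; either member's reaction energy is a difference between the reactant and the product, each at its lowest located minimum: right-hand side less left-hand side; the structures of reactants and products were optimised once, at B3LYP-D3(BJ)/def2-SVP, and both levels use them; reaction energies are ranked with their signs, the more negative being the lower, and not ranked at 1.0 kcal/mol or less apart. The ethoxycarbonyl member has a reaction energy of -14.0 kcal/mol at B3LYP/def2-SVP, the 4-(methoxycarbonyl)phenyl member one of -16.5 kcal/mol; the two differ by 2.5 kcal/mol, with the 4-(methoxycarbonyl)phenyl member the lower. At B3LYP-D3(BJ)/def2-SVP the reaction energy of the ethoxycarbonyl member is -15.9 kcal/mol and that of the 4-(methoxycarbonyl)phenyl member -19.0 kcal/mol: the 4-(methoxycarbonyl)phenyl member is lower in reaction energy by 3.1 kcal/mol. Run the 4-(methoxycarbonyl)phenyl member's reaction forwards and the ethoxycarbonyl member's backwards, on paper: the energy of that exchange is the 4-(methoxycarbonyl)phenyl member's reaction energy less the ethoxycarbonyl member's. The shifts from B3LYP/def2-SVP to B3LYP-D3(BJ)/def2-SVP are -1.9 kcal/mol (the ethoxycarbonyl member) and -2.5 kcal/mol (the 4-(methoxycarbonyl)phenyl member); the difference was -2.5 kcal/mol and becomes -3.1 kcal/mol: a change of 0.6 kcal/mol. In this class, where 79 pairs of 54 reactions are counted, the median shift of a reaction energy is 1.9 kcal/mol in size, the median change of a difference 0.8 kcal/mol; eight in ten differences change by 1.5 kcal/mol or less; ranking is possible at B3LYP/def2-SVP for 72 pairs: at B3LYP-D3(BJ)/def2-SVP the ranking comes out the same in 67, opposite in none, too close to call in 5; this pair is part of that count. In the case of one more pair from this class, take the difference at B3LYP-D3(BJ)/def2-SVP to be its value at B3LYP/def2-SVP: within 1.5 kcal/mol of that value eight times out of ten; the ranking is kept in 67 of 72 ranked pairs; one reaction energy alone shifts by 1.9 kcal/mol in the median, at least double the 0.8 kcal/mol of a difference; what is measured is the change of level, not the error of either level. This pair: a change of 0.6 kcal/mol in the difference, within the 1.5 kcal/mol that covers eight pairs in ten; the ranking is the same both times: the 4-(methoxycarbonyl)phenyl member lies lower at B3LYP/def2-SVP and at B3LYP-D3(BJ)/def2-SVP.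

How often such an estimate holds was counted on some computed cases of the class; for further cases it may hold less often.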